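`C=[C:8]1[CH-:3][C@@H:7](C)[N+:5]1(N)N`

I start with the bonds. N5-C7 breaks. That is the only bond drawn on one side of the arrow and gone on the other. C3-C7 rises to a double bond. Nothing new forms between atoms that were apart.

Now the structures. The reactant is `C=[C:8]1[CH-:3][C@@H:7](C)[N+:5]1(N)N`. I read a ring of four atoms: C8, C3, C7 and N5. N5 carries a formal positive charge and two amino groups outside the ring. C3 carries a formal negative charge and one hydrogen. C7 bears a methyl group. C8 bears a methylene group outside the ring. Both charges sit in one ring, with C8 on one side between them and C7 on the other.

The product is `C=[C:8](/[CH:3]=[CH:7]\C)[N:5](N)N`. The ring is open. N5 is neutral and stays attached to C8. C3 is neutral as well. The chain now runs from the methylene group through C8 and C3 to C7 and its methyl group. So the four reacting atoms are just the four ring atoms, and the ring opens at one edge.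

My questions are these. How high is the climb? Where on the path does the transition state lie? Do the bond changes come in one stage or in several? How long is the breaking bond near the start of the path, and how long near its end?

I need conventions in place. For the energies, what follows is electronic energy at B3LYP-D3(BJ)/def2-SVP in the gas phase wherever nothing else is named, with each barrier counted from the minimum at the reactant end of the path. For the bonds, bond orders are Wiberg bond orders in the IAO basis.

I go to the reactant end and look at the ring edge between nitrogen and the methyl-bearing carbon. The calculation gives that 3% into the stretch of the path in which the bonds change, the electronic energy at B3LYP-D3(BJ)/def2-SVP in the gas phase stands at 4.9 kcal/mol above the minimum at the reactant end of the path; N5-C7 is 1.67 Å long (bond order 0.79).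

Next I want the top of the path. The calculation gives a 10.1 kcal/mol barrier in electronic energy above the minimum at the reactant end of the path at B3LYP-D3(BJ)/def2-SVP in the gas phase. On the same geometries a second method gives a 12.6 kcal/mol barrier in electronic energy above the minimum at the reactant end of the path at ωB97M-V/def2-TZVP//B3LYP-D3(BJ)/def2-SVP in the gas phase.

Where is that top? According to the calculation, the transition state comes at 28% of the stretch of the path in which the bonds change. In terms of the bonds, judged by how far the bond changes have come, the transition state is early.

Now the breaking bond itself. How far along is its own midpoint? The calculation finds that N5-C7 reaches half of its change at 40% of the stretch of the path in which the bonds change.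

Then the question of stages. The calculation shows that along the path the bonds change in one stage.

What remains is the product end. I look at the same pair of atoms again, nitrogen and the methyl-bearing carbon, and at the energy there. The calculation gives that 96% into the stretch of the path in which the bonds change, the electronic energy at B3LYP-D3(BJ)/def2-SVP in the gas phase stands at -17.3 kcal/mol above the minimum at the reactant end of the path; N5-C7 is 2.40 Å long (bond order 0.06).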